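`[CH:8]#[N+:5][NH-:6].C[C:9]#[C:3]c1ccc(C#N)cc1`

The three-atom partner is a chain as drawn: C8 carries one hydrogen and is triply bonded to N5, N5 carries the formal positive charge, and N6 at the far end carries a hydrogen and the formal negative charge. The alkyne is unsymmetrical: C9 bears a methyl group, and C3 bears a phenyl ring with a cyano group in the para position. The step as drawn is `[CH:8]#[N+:5][NH-:6].C[C:9]#[C:3]c1ccc(C#N)cc1>>C[c:9]1[cH:8][n:5][nH:6][c:3]1-c1ccc(C#N)cc1`. C8-C9 and N6-C3 are the two bonds that form, so the ends of the chain are joined to the two alkyne carbons. The product ring has five atoms, C3, C9, C8, N5 and N6, with the methyl group and the aryl ring on neighbouring carbons and a hydrogen on N6.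

The step drawn here, read from left to right, is a 1,3-dipolar cycloaddition of a nitrile imine to an alkyne.

One saddle point lies between these two ends, yet its barrier can be quoted as several numbers. How high does it stand above the complex of the two partners? With the structures held fixed, how far does that number depend on the method used for the energy? And what does a solvent around the molecules do to it?

A convention comes before any number: here the level is ωB97M-V/def2-TZVP//B3LYP-D3(BJ)/def2-SVP in the gas phase, energies are told in electronic energy and a barrier is measured from the complex of the two partners, save where something else is named. The step has to cross a 14.3 kcal/mol barrier above the complex of the two partners, in electronic energy at ωB97M-V/def2-TZVP//B3LYP-D3(BJ)/def2-SVP in the gas phase.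

That is one value among several for the same structures, and the second question calls for the others. Keeping the structures of the saddle point and of the minima on both sides as B3LYP-D3(BJ)/def2-SVP gave them, the barrier in electronic energy above the complex of the two partners in the gas phase is 13.2 kcal/mol at B3LYP-D3(BJ)/def2-SVP, 12.3 kcal/mol at PBE0-D3(BJ)/def2-SVP, 15.1 kcal/mol at ωB97X-D/6-311+G(d,p), 15.4 kcal/mol at ωB97X-D/def2-SVP and 14.3 kcal/mol at ωB97M-V/def2-TZVP.

Each alternative can now be set against the level that supplied the geometries. For the first of them, going from B3LYP-D3(BJ)/def2-SVP to PBE0-D3(BJ)/def2-SVP//B3LYP-D3(BJ)/def2-SVP, in electronic energy in the gas phase, moves the barrier, counted from the complex of the two partners, by 0.9 kcal/mol: the two values count as about the same. The next comparison brings in another functional: going from B3LYP-D3(BJ)/def2-SVP to ωB97X-D/6-311+G(d,p)//B3LYP-D3(BJ)/def2-SVP, in electronic energy in the gas phase, raises the barrier, counted from the complex of the two partners, by 1.9 kcal/mol. Keeping that functional and changing the basis set makes a further comparison. Here, going from B3LYP-D3(BJ)/def2-SVP to ωB97X-D/def2-SVP//B3LYP-D3(BJ)/def2-SVP, in electronic energy in the gas phase, raises the barrier, counted from the complex of the two partners, by 2.2 kcal/mol.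

The last question concerns the medium, and two solvents are treated, each with two continuum models. For the first solvent, going from the gas phase to a conductor-like polarizable continuum model of acetonitrile at B3LYP-D3(BJ)/def2-SVP, in electronic energy, moves the barrier, counted from the complex of the two partners, by 0.6 kcal/mol: the two values count as about the same. With its second model, going from the gas phase to the SMD (solvation model based on density) continuum model of acetonitrile at B3LYP-D3(BJ)/def2-SVP, in electronic energy, moves the barrier, counted from the complex of the two partners, by 0.4 kcal/mol: the two values count as about the same. The other solvent repeats the pair of models. In the first of these, going from the gas phase to a conductor-like polarizable continuum model of toluene at B3LYP-D3(BJ)/def2-SVP, in electronic energy, moves the barrier, counted from the complex of the two partners, by 0.3 kcal/mol: the two values count as about the same. In the second, going from the gas phase to the SMD (solvation model based on density) continuum model of toluene at B3LYP-D3(BJ)/def2-SVP, in electronic energy, moves the barrier, counted from the complex of the two partners, by 0.1 kcal/mol: the two values count as about the same.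

What remains is where the step leads, once the ring has closed.

The step has a reaction energy of -103.5 kcal/mol between the minima at the two ends of the path, in electronic energy at ωB97M-V/def2-TZVP//B3LYP-D3(BJ)/def2-SVP in the gas phase.

The same step shows a reaction energy of -99.7 kcal/mol between the minima at the two ends of the path, in electronic energy at B3LYP-D3(BJ)/def2-SVP in the gas phase.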